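`[CH2:4]=[N+:2]=[N-:7].CC(C)N(C)[C:6]#[N:8]>>CC(C)N(C)[C:6]1=[N:8][N:7]=[N:2][CH2:4]1`

`[CH2:4]=[N+:2]=[N-:7].CCN(C)[C:6]#[N:8]>>CCN(C)[C:6]1=[N:8][N:7]=[N:2][CH2:4]1`

One class holds both reactions shown: taken from left to right as drawn, either one is a 1,3-dipolar cycloaddition of a diazo compound to a cyano group.

One group separates the two structures: the isopropyl member carries an isopropyl group where the ethyl member carries an ethyl group. The left-hand side of each reaction holds two separate molecules. One is diazomethane, with C4 as its methylene carbon, N2 as its central nitrogen and N7 as its terminal nitrogen. The other is an amine whose nitrogen bears a methyl group, the changed group and a cyano group, with C6 and N8 as the cyano carbon and nitrogen. The right-hand side holds one molecule with a ring of five atoms: C4, C6, N8, N7 and N2. In both members the right-hand side has two bonds that the left-hand side lacks, C4-C6 and N7-N8. C4-N2, double on the left, drops to a single bond. C6-N8 is triple on the left and double on the right. The formal charges on N2 and N7 stand on the left-hand side alone. On both sides the changed group is bonded to the amino nitrogen, and that nitrogen is bonded to C6. The group thus sits further off, one atom removed from C6.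

The four reaction energies are electronic energies, computed at B3LYP-D3(BJ)/def2-SVP; which member has the lower, that is the more negative, reaction energy is said only for differences above 1.0 kcal/mol; reactants and products keep their gas-phase structures, and the solvent model is applied to these in a single-point calculation; for both members the reaction energy is taken between the separate, relaxed molecules of the two sides, right-hand side less left-hand side.

The reaction energies in the gas phase are -23.2 kcal/mol (the isopropyl member) and -24.5 kcal/mol (the ethyl member); the ethyl member's reaction energy is the lower of the two, by 1.3 kcal/mol.

In a conductor-like polarizable continuum model of acetonitrile the isopropyl member shows a reaction energy of -26.1 kcal/mol, the ethyl member one of -27.0 kcal/mol; the two differ by 0.9 kcal/mol: too close to call.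

Run the ethyl member's reaction forwards and the isopropyl member's backwards, on paper: the energy of that exchange is the ethyl member's reaction energy less the isopropyl member's.

The isopropyl member's reaction energy shifts by -2.9 kcal/mol between the gas phase and the conductor-like model of acetonitrile; the ethyl member's shifts by -2.5 kcal/mol; with its sign, the difference is -1.3 kcal/mol before and -0.9 kcal/mol after the change, 0.4 kcal/mol apart.

In this class, where 47 pairs of 39 reactions are counted, one reaction energy shifts by 1.5 kcal/mol and a pair's difference by 1.0 kcal/mol (median sizes); in eight pairs out of ten the difference changes by 2.3 kcal/mol at most; ranking is possible in the gas phase for 38 pairs: in the conductor-like model of acetonitrile the ranking comes out the same in 26, opposite in 1, too close to call in 11; this pair was itself counted.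

Given a further pair from this class, take the difference in the conductor-like model of acetonitrile to be its value in the gas phase: within 2.3 kcal/mol of that value eight times out of ten; the ranking is kept in 26 of 38 ranked pairs; for a single reaction energy the median shift is 1.5 kcal/mol, above the difference's 1.0 kcal/mol yet under two times that; the counts compare one setting with the other and give no verdict on the continuum model.

This pair: a change of 0.4 kcal/mol in the difference, within the 2.3 kcal/mol that covers eight pairs in ten; the ranking that can be given in the gas phase, with the ethyl member lower, is too close to call in the conductor-like model of acetonitrile.

How often such an estimate holds was counted on some computed cases of the class; for further cases it may hold less often.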